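`C(CCN1CCN(c2ccc(OC[CH:8]=[CH2:3])[c:2]c2OC)CC1)Nc1c(cccn1)C(N(C)C)=O`

C3-C2 has to be made, and no bond has to break outright, in `C(CCN1CCN(c2ccc(OC[CH:8]=[CH2:3])[c:2]c2OC)CC1)Nc1c(cccn1)C(N(C)C)=O>>[c:2]12c(OC)c(N3CCN(CC3)CCCNc3ncccc3C(N(C)C)=O)ccc2OC[CH:8][CH2:3]1`. In the reactant, C2 is the ring carbon that carries the radical, and C3 is the terminal methylene carbon of the allyl group, double-bonded to C8. C3-C8 becomes a single bond. In the product, C8 carries the radical and is bonded to C3 and to the methylene group next to the ether oxygen. What sits beside C2? One neighbouring ring carbon bears the methoxy group, and the other bears the ether oxygen of the allyl group. The piperazine ring and its side chain hold no reacting atom.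

In kind, the step is a closure of a six-membered ring by an aryl radical onto an allyl group.

Three things have to be known. How close are C3 and C2 in the transition state? Does C3-C8 keep the length of a double bond there? And what does the step cost? The calculation shows a C3-C2 distance of 2.28 Å at the transition state and C3-C8 measuring 1.35 Å in the transition state. A length alone says little, so what are its counterparts on either side? The optimised structures have C3-C8 of length 1.32 Å at the path's start, C3-C2 measuring 1.51 Å at the product end and C3-C8 measuring 1.48 Å at the product end.

The remaining questions concern energy: barriers count from the starting minimum, in gas-phase free energy (Grimme's treatment of low modes, 1 atm and 298 K). The neural network potential OrbMol v2 yielded both geometries and energies. How large is the barrier? The step has a barrier of 10.6 kcal/mol. And where does the step finish? Computed for it is a -36.3 kcal/mol reaction energy between the path's two minima. The path was followed from a single starting conformer. The potential was trained to match ωB97M-V/def2-TZVPD.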